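Groups to start with, on the reaction as drawn: `FC(F)(F)/[CH:3]=[CH:5]/[CH:9]=[CH2:6].CC(=O)OC[CH:7]=[O:1]>>CC(=O)OC[C@@H:7]1[CH2:6][CH:9]=[CH:5][C@@H:3](C(F)(F)F)[O:1]1`. The trifluoromethyl group sits on C3, at one end of the carbon chain C3, C5, C9, C6. The other end, C6, is a methylene end with no substituent. On the second molecule, C7 is the carbonyl carbon and carries the acetoxymethyl group, and O1 is its oxygen.

As drawn, from left to right, this step is a hetero-Diels-Alder reaction of a diene with a heterodienophile.

Two bonds form, C6-C7 and C3-O1. C7 is joined to C6 and O1 to C3, so a six-membered ring closes in the product. C9-C5 rises to a double bond. C6-C9 drops to a single bond, C5-C3 drops to a single bond, and C7-O1 drops to a single bond. In the product, C3 still carries the trifluoromethyl group and C7 the acetoxymethyl group, and both carbons are ring neighbours of O1.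

The saddle point and the minima on both sides were optimised at B3LYP-D3(BJ)/def2-SVP. At the saddle point the reacting atoms form a ring of six atoms, and the shape is exo, with acetoxymethyl as the reference group. Every other level here is a single point on those geometries. What does M06-2X/6-311+G(d,p) do to the barrier for this one saddle point? What does PBE0-D3(BJ)/def2-TZVP do? How high is the barrier at each level, and what is the reaction energy at each?

Convention for these notes: energies are given in electronic energy at B3LYP-D3(BJ)/def2-SVP in the gas phase and a barrier is counted from the separated molecules, unless something else is named.

Shifts come before the barriers. Set against B3LYP-D3(BJ)/def2-SVP, M06-2X/6-311+G(d,p)//B3LYP-D3(BJ)/def2-SVP raises the barrier, counted from the separated molecules, by 6.2 kcal/mol; both barriers are in electronic energy in the gas phase. For the other single-point level, set against B3LYP-D3(BJ)/def2-SVP, PBE0-D3(BJ)/def2-TZVP//B3LYP-D3(BJ)/def2-SVP raises the barrier, counted from the separated molecules, by 3.8 kcal/mol; both barriers are in electronic energy in the gas phase.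

Now the barriers themselves, in the same order of levels. Level after level on the same structures (the saddle point and the minima on both sides, from B3LYP-D3(BJ)/def2-SVP), the barrier in electronic energy above the separated molecules in the gas phase reads 17.8 kcal/mol at B3LYP-D3(BJ)/def2-SVP, 24.0 kcal/mol at M06-2X/6-311+G(d,p) and 21.6 kcal/mol at PBE0-D3(BJ)/def2-TZVP.

The reaction energies get their own entry, again in that order. The step from the separate molecules to the product comes with a reaction energy that comes to -29.4 kcal/mol in electronic energy between the separate, relaxed molecules of the two sides at B3LYP-D3(BJ)/def2-SVP in the gas phase. Next stands a reaction energy that comes to -30.4 kcal/mol in electronic energy between the separate, relaxed molecules of the two sides at M06-2X/6-311+G(d,p)//B3LYP-D3(BJ)/def2-SVP in the gas phase. The third entry is a reaction energy that comes to -30.9 kcal/mol in electronic energy between the separate, relaxed molecules of the two sides at PBE0-D3(BJ)/def2-TZVP//B3LYP-D3(BJ)/def2-SVP in the gas phase.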